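`O=[N+]([O-])c1cccc([C@H:4]2[CH:8]=[CH:9][CH2:6][S@:1](=O)[O:5]2)c1`

I begin with the ring. Six atoms close it, in this order around the loop: S1, O5, C4, C8, C9 and C6. Here it is in the 3-nitrophenyl member: `O=[N+]([O-])c1cccc([C@H:4]2[CH:8]=[CH:9][CH2:6][S@:1](=O)[O:5]2)c1`. S1 carries one further oxygen outside the ring. C8 and C9 share the double bond.

The drawn reaction is `O=[N+]([O-])c1cccc([C@H:4]2[CH:8]=[CH:9][CH2:6][S@:1](=O)[O:5]2)c1>>O=[N+]([O-])c1cccc(/[CH:4]=[CH:8]/[CH:9]=[CH2:6])c1.O=[S:1]=[O:5]`. Two bonds break: C6-S1 and C4-O5. C9-C8 drops to a single bond. C6-C9 rises to a double bond, and so does C8-C4. O5-S1 rises to a double bond as well. S1 leaves with both its oxygens as sulfur dioxide. The carbon chain leaves as a diene.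

Now the second member: `COC[C@@H:4]1[CH:8]=[CH:9][CH2:6][S@@:1](=O)[O:5]1`. On the drawing its step runs the same way, to `C=C/C=C/COC` and sulfur dioxide.

What differs? One group, the one on C4. In the first member it is a benzene ring bearing a nitro group. In the second it is a methylene bearing a methoxy group. C4-O5 breaks, so the change sits directly on an atom that gives up a bond.

I have three questions. What does this swap do to the barrier? How far has each breaking bond come at the transition state? Where does each step end?

The barrier comes first. Energies are given in electronic energy at ωB97M-V/def2-TZVP//B3LYP-D3(BJ)/def2-SVP in the gas phase, unless something else is named, and a barrier is counted from the reactant at its lowest located minimum. In the calculation, going from the 3-nitrophenyl member to the methoxymethyl member raises the barrier in electronic energy above the reactant at its lowest located minimum at ωB97M-V/def2-TZVP//B3LYP-D3(BJ)/def2-SVP in the gas phase by 3.1 kcal/mol, from 21.7 kcal/mol to 24.8 kcal/mol.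

Next I look inside each transition state. The charges are IAO charges and the bond orders are of Wiberg's kind, in the IAO basis, at B3LYP-D3(BJ)/def2-SVP. The group stands on C4. The bond I ask about now is C4-O5. How far has it come in each member, and what charges sit on the reacting atoms? The two members are about the same in the share of its change in bond order that C4-O5 has made, the charge on C6, the charge on C4, the charge on O5 and the charge on S1, all at the transition state.

I move on to the other breaking bond, C6-S1. How far has it come in each member? The share of its change in bond order that C6-S1 has made at the transition state of the 3-nitrophenyl member, 43%, is smaller than that at the transition state of the methoxymethyl member, 51%.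

Where on the path does each saddle point stand? The transition state is central in both members.

Now the end of the step, with the diene and sulfur dioxide apart. The reaction energy in electronic energy between the separate, relaxed molecules of the two sides at ωB97M-V/def2-TZVP//B3LYP-D3(BJ)/def2-SVP in the gas phase for the methoxymethyl member, 9.6 kcal/mol, is higher than that for the 3-nitrophenyl member, 6.1 kcal/mol.

I take one last look at the two barriers. The barrier in electronic energy above the reactant at its lowest located minimum at B3LYP-D3(BJ)/def2-SVP in the gas phase for the methoxymethyl member, 19.0 kcal/mol, is higher than that for the 3-nitrophenyl member, 15.9 kcal/mol.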